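`O=[N+]([O-])c1ccc([C:1]#[N+:5][O-:7])cc1.COC[CH:9]=[CH2:6]`

The ring in which the bonds change is the ring of five reacting atoms at the saddle point: C1, N5 and O7 from one molecule, C9 and C6 from the other, as labelled in `O=[N+]([O-])c1ccc([C:1]#[N+:5][O-:7])cc1.COC[CH:9]=[CH2:6]>>COC[C@H:9]1[O:7][N:5]=[C:1](c2ccc([N+](=O)[O-])cc2)[CH2:6]1`.

As drawn, from left to right, this step is a 1,3-dipolar cycloaddition of a nitrile oxide to an alkene.

What is the molecule that brings C1, N5 and O7? It is `O=[N+]([O-])c1ccc([C:1]#[N+:5][O-:7])cc1`, a benzene ring with two groups para to each other. One is the nitro group, which stands outside the list of reacting atoms. The other is the nitrile oxide unit. C1 stands on the benzene ring, carries no hydrogen and is triply bonded to N5. N5 is singly bonded to O7. N5 bears a formal positive charge and O7 a formal negative charge.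

What is the molecule that brings C9 and C6? It is `[CH2:6]=[CH:9]COC`, allyl methyl ether. C6 is the methylene end of its double bond and bears two hydrogens. C9 is the other end and bears one hydrogen and the methoxymethyl group.

Which end of the double bond meets which end of the nitrile oxide unit? As drawn, two bonds form: C1-C6 joins the aryl-bearing carbon to the methylene end, and O7-C9 joins the oxygen to the carbon with the methoxymethyl group.

Which drawn bonds lose order? C1-N5 drops to a double bond. C6-C9 drops to a single bond.

What is new in the product, `COC[C@@H:9]1[CH2:6][C:1](c2ccc([N+](=O)[O-])cc2)=[N:5][O:7]1`? It holds an isoxazoline ring, and the formal charges on N5 and O7 are gone. C1 now bears the aryl group and a double bond to N5, and C9 is a stereocentre that keeps its hydrogen and its methoxymethyl group.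

B3LYP-D3(BJ)/def2-SVP for energies, geometries and harmonic frequencies alike, ideal gases at 298.15 K and 1 atm each; in this class two molecules meet at the saddle point, and barriers count from the separated molecules.

The Gibbs free energy of activation is the electronic barrier plus the changes in zero-point energy and thermal enthalpy, plus the entropy term, which is minus the temperature times the change in entropy.

This reaction's barrier: 6.0 kcal/mol in electronic energy, 18.7 kcal/mol in free energy; the correction is +12.7 kcal/mol.

Two molecules become one unit at the saddle point, so free motion turns into vibration: the entropy term alone comes to +12.2 kcal/mol.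

Four in five of 1,460 counted reactions of the class show a correction from +11.6 kcal/mol to +14.5 kcal/mol, median +13.2 kcal/mol; here it lies inside that range.

Adding 13.2 kcal/mol to the electronic barrier of each of these reactions gave the one in free energy to within 1.6 kcal/mol in at least four cases in five: the margin to keep.

Here: 6.0 kcal/mol plus 13.2 kcal/mol makes 19.2 kcal/mol, against 18.7 kcal/mol computed: 0.5 kcal/mol apart, inside the margin.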